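The question is how the step `C[C:7](C)=[CH2:8].[H]/N=[CH:5]\[C:3](C)(O)[OH:9]>>C[C:3](O)=[O:9].[H]/N=[CH:5]\[C:7](C)(C)[CH3:8]` runs, how high its barrier stands and what its transition state looks like.

The forecaster pictured a concerted six-centre group transfer on seeing the structures, but mistook it for a carbonyl-ene reaction run in reverse, which would fragment a single molecule rather than pass groups between partners. The drawn structures name the six atoms of that ring: H9, O9, C3, C5, C7 and C8. H9-O9 breaks and C8-H9 forms, while C5-C3 breaks and C7-C5 forms. C3-O9 rises to a double bond and C7-C8 drops to a single bond. On the left, C3 bears a methyl group and two oxygens, one of them O9, and C5 is the imine carbon. C7 bears two methyl groups and C8 is the methylene end. On the right, C3 is the carbon of a carboxylic acid group and C7 bears three methyl groups, counting C8.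

The forecaster reasoned that aligning all six atoms and cutting a carbon-carbon bond would demand energy. It argued that the tertiary centre at C7 would add to that cost as it became quaternary. It mistakenly held that the imine should help by conjugating a developing p orbital on C5, whose p orbital is in fact already part of the imine double bond, and it added that the second hydroxyl on C3 should weaken the breaking C5-C3 bond. The forecaster concluded that the barrier would be typical of pericyclic fragmentations. It reasoned that C5-C3 would be clearly stretched at the saddle point and that C7-C5 would stay longer still at the tertiary site. The forecaster assumed that bond making and bond breaking would have advanced to a like degree, and it concluded that the transition state would be central.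

Turning to the calculation, partner A is `[H]/N=[CH:5]\[C:3](C)(O)[OH:9]`, which bears H9, C3, C5 and O9, and partner B is `[CH2:8]=[C:7](C)C`, which bears C7 and C8. Energies now enter, and barriers are counted from the separated molecules; unless something else is named they are given in electronic energy, in the gas phase, at ωB97M-V/def2-TZVP//B3LYP-D3(BJ)/def2-SVP. The frontier orbitals open the account, with the HOMO of partner A at -7.0 eV at B3LYP-D3(BJ)/def2-SVP and the LUMO of partner A at -0.3 eV at B3LYP-D3(BJ)/def2-SVP. Across the pair stand the HOMO of partner B at -6.7 eV at B3LYP-D3(BJ)/def2-SVP and the LUMO of partner B at 0.5 eV at B3LYP-D3(BJ)/def2-SVP. The gap from the HOMO of partner A to the LUMO of partner B at B3LYP-D3(BJ)/def2-SVP, 7.5 eV, is larger than the gap from the HOMO of partner B to the LUMO of partner A at B3LYP-D3(BJ)/def2-SVP, 6.4 eV.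

Between the two sides of the reaction stands a reaction energy of -27.8 kcal/mol in electronic energy between the separate, relaxed molecules of the two sides at ωB97M-V/def2-TZVP//B3LYP-D3(BJ)/def2-SVP in the gas phase. The climb to the saddle point divides into the cost of bending each partner and the attraction between them: the 88.9 kcal/mol of electronic energy to distort partner A, the 27.3 kcal/mol of electronic energy to distort partner B and the electronic interaction energy of -65.6 kcal/mol between them add up to the barrier of 50.6 kcal/mol in electronic energy above the separated molecules at B3LYP-D3(BJ)/def2-SVP in the gas phase. In the calculation the climb comes out as a barrier of 63.9 kcal/mol in electronic energy above the separated molecules at ωB97M-V/def2-TZVP//B3LYP-D3(BJ)/def2-SVP in the gas phase. The blind forecast of 40.0 kcal/mol for the barrier in electronic energy above the separated molecules at ωB97M-V/def2-TZVP//B3LYP-D3(BJ)/def2-SVP in the gas phase lies 23.9 kcal/mol under the calculated value.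

Now the geometry of the saddle point. The new carbon-carbon bond shows C7-C5 at 1.52 Å at the product end of the path and C7-C5 at 2.12 Å at the transition state. The forecast of 2.20 Å for C7-C5 is 0.08 Å longer than the calculated value and counts as a hit. Next come C5-C3 at 1.53 Å at the reactant end of the path and C5-C3 at 1.82 Å at the transition state. The forecast of 2.05 Å for C5-C3 is 0.23 Å longer than the calculated value. On the hydrogen's way across, the optimised structure has H9-O9 at 1.43 Å and C8-H9 at 1.19 Å.

What remains is how far the bonds have come, and here bond orders are Wiberg bond orders in the IAO basis and charges are IAO charges, at B3LYP-D3(BJ)/def2-SVP. The migrating hydrogen appears as H9 with a charge of 0.33 e at the reactant end of the path and H9 with a charge of 0.22 e at the transition state. The bond order of C8-H9 at the transition state, 0.65, is larger than that of C7-C5, 0.41, and the bond order of C5-C3 at the transition state, 0.59, is larger than that of H9-O9, 0.25. The two bonds that change order stand at a bond order of 1.34 for C3-O9 at the transition state and a bond order of 1.20 for C7-C8. H9-O9 has covered 71% of the way to its product bond order and C8-H9 has covered 67% of the way to its product bond order. C7-C5 has covered 42% of the way to its product bond order and C5-C3 has covered 38% of the way to its product bond order. The four forming and breaking bonds have made 54% of their change in bond order on average, and the structure has a synchronicity of 0.82 at the transition state. The blind forecast that the transition state would be central holds: this is a central transition state.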